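`N#C[C@H:9]1[C:5](=O)[CH:2]=[C:3]1c1ccccn1`

Question: in the reaction below, which bonds change between which atoms, and how high is its barrier?

A cyano group sits on C9, a pyridine ring on C3 and a carbonyl oxygen on C5 in the reaction as drawn: `N#C[C@H:9]1[C:5](=O)[CH:2]=[C:3]1c1ccccn1>>N#C/[CH:9]=[C:3](/c1ccccn1)[CH:2]=[C:5]=O`. The step drawn here, read from left to right, is an electrocyclic ring opening of a cyclobutenone to a vinylketene.

The reactant, `N#C[C@H:9]1[C:5](=O)[CH:2]=[C:3]1c1ccccn1`, contains a four-membered carbon ring, joined in the sequence C9, C5, C2, C3 and back to C9. C5 is the ring's carbonyl carbon, with its oxygen attached by a double bond. C2 and C3 share the one carbon-carbon double bond of the ring. C2 carries a single hydrogen. C3 carries the pyridine ring, attached through the pyridine carbon next to the pyridine nitrogen. C9 carries the cyano group and a single hydrogen, and it is the stereocentre of the molecule as drawn. The carbon bearing the cyano group is thus bonded to the carbonyl carbon on one side and to the pyridine-bearing carbon on the other.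

The product, `N#C/[CH:9]=[C:3](\[CH:2]=[C:5]=O)c1ccccn1`, holds the same atoms as the reactant. Four bonds of the ring change, and the drawn structures show each change. C5-C9 breaks, and the four-membered ring is gone. C5-C2 rises to a double bond. C3-C9 rises to a double bond. C2-C3 drops to a single bond.

What is new in the product is an open chain with three carbon-carbon links and a ketene unit at its end: C5 now bears its oxygen and a double bond to C2, and C9 now bears the cyano group, its hydrogen and a double bond to C3.

Counted from the minimum at the reactant end of the path; in this class one molecule passes through the saddle point; all at B3LYP-D3(BJ)/def2-SVP, geometries and harmonic frequencies too, as an ideal gas at 298.15 K and 1 atm. From electronic to Gibbs free energy a barrier adds three changes: zero-point energy, thermal enthalpy, and entropy times minus the temperature. A correction of -1.4 kcal/mol leads from 21.8 kcal/mol in electronic energy to 20.4 kcal/mol in free energy. Over 96 counted reactions of the class: a median of -1.4 kcal/mol, -2.0 kcal/mol to -1.0 kcal/mol for four in five; here it lies inside that range. Among these reactions a correction of -1.4 kcal/mol brought the electronic barrier to the one in free energy, within a margin of 0.6 kcal/mol, in at least four cases in five. 21.8 kcal/mol less 1.4 kcal/mol leaves 20.4 kcal/mol; computed: 20.4 kcal/mol; the gap, 0.0 kcal/mol, lies inside the margin.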